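`Fc1ccc(-c2cc[c:5]([N+:7]#[C-:1])cc2)cc1`

C5-C1 and C5-N7 are the two bonds to watch in `Fc1ccc(-c2cc[c:5]([N+:7]#[C-:1])cc2)cc1>>Fc1ccc(-c2cc[c:5]([C:1]#[N:7])cc2)cc1`. As drawn, from left to right, this step is a rearrangement of an isocyanide to a nitrile.

Both molecules are biphenyls: two six-membered benzene rings joined by a single carbon-carbon bond. One of the rings carries a fluorine atom, para to that link. The other ring carries the reacting group, also para to the link.

The ring carbon that holds this group is C5. In the reactant, C5 is bonded to N7, and N7 is bonded to C1 through a triple bond. As drawn, N7 bears a formal positive charge and C1 a formal negative charge; the two cancel, and the molecule is neutral overall. C1 is the end atom of the isocyanide group and carries nothing else.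

On the right of the arrow, the order of those two atoms is swapped. C5 is bonded to C1, C1 is bonded to N7 through a triple bond, and N7 is now the end atom. The product is a nitrile, with a cyano group on the ring carbon where the isocyanide group stood, and it is drawn with no formal charges.

In the same step, C5-C1 forms and C5-N7 breaks. A triple bond between C1 and N7 is drawn on both sides, so this pair of atoms stays joined from left to right. Nothing enters and nothing leaves: both sides have the same atoms, and the two molecules are isomers. As drawn, the two atoms simply trade places on the ring.

On either side of C5 stands a ring carbon bearing one hydrogen, so the positions next to the reacting carbon hold no group other than hydrogen. C5 keeps its two ring bonds on both sides of the arrow. The whole change sits at C5 and the two atoms attached to it; the fluorine, the second ring and the ring hydrogens appear unchanged in both structures.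

A bond's progress is the share made of its change in Wiberg bond order from end to end of the path; the energies, electronic, in the gas phase, at B3LYP-D3(BJ)/def2-SVP, count from the minimum at the reactant end of the path. The step has a barrier of 41.9 kcal/mol and a reaction energy of -19.4 kcal/mol. The saddle point has C5-C1 at 1.63 Å (bond order 0.69) and C5-N7 at 1.79 Å (bond order 0.45). On the mean the two forming and breaking bonds have come 61% of their way at the saddle point; the 195 steps of its class computed alike show a median of 61%, eight of ten between 53% and 62%: this step lies at that median. Taken class by class, 87 classes computed alike: the classes' saddle points lie at a median of 27% in the third with the most downhill median reaction energies (-107.9 kcal/mol to -31.5 kcal/mol), 39% in the middle third, 51% in the third at the uphill end (-9.5 kcal/mol to +39.7 kcal/mol); this step's class, at -19.3 kcal/mol, belongs to the middle third; for related steps textbooks know this direction, the more downhill the earlier the saddle point, as the Hammond postulate. In this step's class the bonds have come within 8 points of the class's median in eight of ten or more of the steps: so much to allow for on a next step of the class.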